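What does this step do to its atoms, and how high is its barrier?

Start with what the drawing puts on each atom: `C[C:5]1=[C:8](C)[N:6]1[CH:2]=O>>C[C:5]1=[N:6][C:8]1(C)[CH:2]=O`. The steps of one class all share one pattern of changing bonds between the same elements; in this step a carbon-carbon bond forms, a carbon-nitrogen bond breaks, a carbon-nitrogen single bond becomes a double bond and a carbon-carbon double bond becomes a single bond; the members are steps that start from one molecule, taken from two public data sets and computed anew. The sorting looks at the changing bonds and at which of them share an atom, at nothing beyond in the molecule; the members hold up to 10 non-hydrogen atoms.

The reactant is a small ring of three atoms, two carbons and one nitrogen, with a double bond between the two carbons. Each ring carbon carries one methyl group. C5 and C8 are these two carbons, and N6 is the ring nitrogen. N6 has three single bonds: one to C5, one to C8 and one to C2, which lies outside the ring. C2 is the carbon of a formyl group, so it bears a hydrogen and a double bond to oxygen. The nitrogen has no hydrogen on it.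

The formyl carbon changes its partner in this step. The new bond C8-C2 forms, and N6-C2 breaks. Inside the ring, N6-C5 rises to a double bond, and C8-C5 drops to a single bond.

The product has its ring double bond between carbon and nitrogen. In it, C8 has four single bonds, to C5, N6, its methyl group and the formyl group, and N6 carries nothing outside the ring.

Both barriers count from the minimum at the reactant end of the path, at B3LYP-D3(BJ)/def2-SVP, with geometries and harmonic frequencies of that level, as an ideal gas at 298.15 K and 1 atm; in this class one molecule passes through the saddle point. To the electronic barrier are added the changes in zero-point energy and thermal enthalpy and the entropy term, which is minus the temperature times the change in entropy. This step's barrier is 35.1 kcal/mol in electronic energy and 34.0 kcal/mol in free energy: a correction of -1.1 kcal/mol. Among 194 steps of this class the correction runs from -3.4 kcal/mol to -0.6 kcal/mol in four cases of five, with -1.7 kcal/mol as its median; the step told here lies inside that range. To estimate a further step of this class, take 1.7 kcal/mol off its electronic barrier and expect to be within 1.7 kcal/mol, as for at least four in five counted steps. For this step the median correction gives 33.4 kcal/mol, the computed barrier 34.0 kcal/mol: a gap of 0.6 kcal/mol, inside the margin.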